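A chlorine atom, two methyl groups and a hydrogen sit on the reacting atoms of `Cl[C:2]#[N+:5][O-:1].C/[CH:3]=[N:8]/C>>C[C@@H:3]1[O:1][N:5]=[C:2](Cl)[N:8]1C`. As drawn, from left to right, this step is a 1,3-dipolar cycloaddition of a nitrile oxide to an imine.

What does the nitrile oxide `[O-:1][N+:5]#[C:2]Cl` carry? Its chain runs from the chlorine atom through C2 and N5 to O1. C2 bears the chlorine and has no other substituent, and a triple bond joins it to N5. N5 carries the formal positive charge and O1 the formal negative charge, with a single bond linking the two atoms. The molecule holds one carbon atom and no hydrogen.

What does the imine `C/[CH:3]=[N:8]/C` bring? A double bond joins C3 to N8. C3 bears a methyl group and a hydrogen, while N8 bears a methyl group. This molecule carries no formal charge.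

Which atoms meet? C2 and O1 are the two ends of the chain C2, N5, O1, and C3 and N8 are the two atoms of the imine double bond. Two bonds form: C2-N8 and O1-C3. The carbon bearing chlorine thus pairs with the nitrogen bearing methyl, and the oxygen pairs with the carbon bearing methyl and hydrogen.

What becomes of the bonds already drawn? N8-C3 drops to a single bond, and C2-N5 drops to a double bond.

What is new in the product `C[C@@H:3]1[O:1][N:5]=[C:2](Cl)[N:8]1C`? A ring of five atoms now holds C3, O1, N5, C2 and N8. The formal charges are gone. C2 keeps its chlorine and now bears N8, and C3 bears four different groups, with its configuration defined as drawn.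

On geometries from B3LYP-D3(BJ)/def2-SVP throughout: electronic energies in the gas phase, with barriers from the separated molecules.

At M06-2X/def2-TZVP this step's barrier is 9.4 kcal/mol, at ωB97M-V/def2-TZVP 7.2 kcal/mol: a move by -2.2 kcal/mol. The 50 steps of its class computed alike show -2.6 kcal/mol in the median for that change, eight of ten between -3.4 kcal/mol and -1.6 kcal/mol: this step lies inside that span. A next step of this class computed alike: its barrier at M06-2X/def2-TZVP plus the class's median, give or take 1.0 kcal/mol, is what to expect at ωB97M-V/def2-TZVP: it held in eight of ten or more of these steps. On this step itself 9.4 kcal/mol with the median added gives 6.8 kcal/mol, 0.4 kcal/mol from the 7.2 kcal/mol at ωB97M-V/def2-TZVP: within that allowance; with nothing added the two barriers lie 2.2 kcal/mol apart; this step is one of the 50 steps counted.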